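`Fc1cccc([C:9]#[N+:6][O-:3])c1.FC(F)(F)[C:7]#[CH:8]>>Fc1cccc(-[c:9]2[n:6][o:3][cH:8][c:7]2C(F)(F)F)c1`

`Fc1cccc([C:9]#[N+:6][O-:3])c1.CCO[C:7]#[CH:8]>>CCO[c:7]1[c:9](-c2cccc(F)c2)[n:6][o:3][cH:8]1`

The two reactions shown share their class: either one, taken from left to right as drawn, is a 1,3-dipolar cycloaddition of a nitrile oxide to an alkyne.

The single change between the two reactions is the group on C7: the trifluoromethyl member carries a trifluoromethyl group there, bonded through its carbon atom, and the ethoxy member carries an ethoxy group, bonded through its oxygen atom. The left-hand side of each reaction holds two separate molecules. One is the same in both members: a nitrile oxide with the chain C9, N6, O3, in which C9 carries a phenyl ring bearing one fluorine, N6 has a positive formal charge and O3 a negative one. The other is an alkyne with a triple bond C7-C8 and a hydrogen on C8. The right-hand side of each reaction holds one neutral molecule, with a five-membered ring that runs C9, N6, O3, C8, C7 and back to C9. In both members the right-hand side has two bonds that the left-hand side lacks: C9-C7 forms and O3-C8 forms, and these close the ring. C9-N6 and C7-C8 are triple bonds on the left-hand side and double bonds on the right-hand side. The formal charges on N6 and O3 are gone. On each side the changed group sits directly on an atom whose bonds change: on the left-hand side on C7 as an end of the triple bond, on the right-hand side on C7 as a ring carbon bonded to C9 and C8.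

Which member has the lower, that is the more negative, reaction energy is said only for differences above 1.0 kcal/mol; the same structures, those optimised in the gas phase, are used in both media; right-hand side less left-hand side, taken between the separate, relaxed molecules of the two sides: that is either member's reaction energy; the level B3LYP-D3(BJ)/def2-SVP and electronic energy are common to the four reaction energies. In the gas phase the reaction energy of the trifluoromethyl member is -85.9 kcal/mol and that of the ethoxy member -85.0 kcal/mol, 0.9 kcal/mol from each other: no lower member is named. In a conductor-like polarizable continuum model of acetonitrile, -84.0 kcal/mol is computed as the reaction energy of the trifluoromethyl member, -82.9 kcal/mol as that of the ethoxy member; the two differ by 1.1 kcal/mol, with the trifluoromethyl member the lower. The difference, the ethoxy member's reaction energy less the trifluoromethyl member's, is itself a reaction energy: that of a formal exchange, the ethoxy member's reaction run forwards and the trifluoromethyl member's run backwards. The step from the gas phase to the conductor-like model of acetonitrile changes the reaction energy of the trifluoromethyl member by +1.9 kcal/mol and that of the ethoxy member by +2.1 kcal/mol; the difference between the two changes by 0.2 kcal/mol, from +0.9 kcal/mol to +1.1 kcal/mol. Within the class (245 counted pairs from 172 reactions), one reaction energy shifts by 2.1 kcal/mol and a pair's difference by 0.4 kcal/mol (median sizes); in eight pairs out of ten the difference changes by 0.9 kcal/mol at most; 156 pairs can be ranked in the gas phase, and in the conductor-like model of acetonitrile the ranking is unchanged in 139, reversed in none and lost, as too close, in 17; this pair was itself counted for the class. On a further pair from this class, no correction is applied: the difference in the gas phase is taken over in the conductor-like model of acetonitrile, and eight times out of ten that misses by 0.9 kcal/mol or less; of the 156 ranked pairs the ranking survives in 139; one reaction energy alone shifts by 2.1 kcal/mol in the median, at least double the 0.4 kcal/mol of a difference; agreement between the two settings is counted; the accuracy of the continuum model is a separate matter. For this pair the rule is off by 0.2 kcal/mol, a miss within the 0.9 kcal/mol that covers eight pairs in ten; no ranking can be given in the gas phase; in the conductor-like model of acetonitrile the trifluoromethyl member is the lower.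

How often such an estimate holds was counted on some computed cases of the class; for further cases it may hold less often.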